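What can be read off before anything is computed? Start with `C[C:6]1=[N+:3]([O-:1])CCC1`: a five-membered ring in which C6 carries a methyl group and a double bond to N3, and N3 carries O1. Its partner is `C/[CH:2]=[CH:7]/C(F)(F)F`, where C2 carries a methyl group and C7 a trifluoromethyl group. In the other member of the pair, `C/[CH:2]=[CH:7]/C`, C7 carries a methyl group instead, and the ring is the same. The reaction as drawn is `C[C:6]1=[N+:3]([O-:1])CCC1.C/[CH:2]=[CH:7]/C(F)(F)F>>C[C@:6]12CCC[N:3]1[O:1][C@H:7](C(F)(F)F)[C@H:2]2C`: C6-C2 forms and O1-C7 forms. So the one change sits directly on an atom that gains a bond, at the oxygen end of the ring's reacting atoms.

What should a change at C7 do to the barrier? The forecaster reasoned that the trifluoromethyl group would pull electron density out of the double bond and lower its empty orbital. It reasoned that the filled orbital of the ring would then interact with that empty orbital more strongly. The forecaster thought the oxygen end would prefer the carbon carrying such a group, which is probably mistaken: in this alkene the nucleophilic oxygen should favour the far carbon, C2. The forecaster also expected some repulsion from the group, and it judged that this penalty would stay limited on the oxygen side. The forecaster expected the trifluoromethyl member to have the lower barrier and guessed a size for the gap.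

Here the level is ωB97M-V/def2-TZVP//B3LYP-D3(BJ)/def2-SVP in the gas phase, energies are told in electronic energy and a barrier is measured from the separated molecules, save where something else is named. On the ordering of the two members, the blind forecast that the trifluoromethyl member would have the lower barrier holds: the barrier in electronic energy above the separated molecules at ωB97M-V/def2-TZVP//B3LYP-D3(BJ)/def2-SVP in the gas phase for the methyl member, 16.9 kcal/mol, is higher than that for the trifluoromethyl member, 15.8 kcal/mol. The blind forecast of 2.5 kcal/mol for the gap by which the trifluoromethyl member would lie below the other, both barriers taken in electronic energy above the separated molecules at ωB97M-V/def2-TZVP//B3LYP-D3(BJ)/def2-SVP in the gas phase, came out 1.4 kcal/mol too large, which counts as a hit. Put as a single difference, the barrier in electronic energy above the separated molecules at ωB97M-V/def2-TZVP//B3LYP-D3(BJ)/def2-SVP in the gas phase of the trifluoromethyl member lies 1.1 kcal/mol below that of the methyl member.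

A barrier by itself leaves open what happens at the transition state, and a sceptic wants to see that too. Bond orders are Wiberg bond orders in the IAO basis and charges are IAO charges, at B3LYP-D3(BJ)/def2-SVP. Where on the path does each member stand at its saddle point? The transition state is central in both members.

The group stands on C7. The bond to ask about next is O1-C7, then C6-C2. How far has each of them come in the two members, and what charge sits on C6 and C2? The two members are about the same in the share of its change in bond order that C6-C2 has made, the share of its change in bond order that O1-C7 has made, the charge on C6 and the charge on C2, all at the transition state. Within one member, the two forming bonds can be set against each other: at the transition state of the methyl member, C6-C2 and O1-C7 are about equally far along.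

What remains to be checked is the charge on the two atoms of O1-C7. The charge on C7 at the transition state of the trifluoromethyl member, -0.14 e, is more negative than that at the transition state of the methyl member, -0.05 e. At the oxygen end of that bond, the charge on O1 at the transition state of the trifluoromethyl member, -0.40 e, is more positive than that at the transition state of the methyl member, -0.43 e.

Where does the step end? The reaction energy in electronic energy between the separate, relaxed molecules of the two sides at ωB97M-V/def2-TZVP//B3LYP-D3(BJ)/def2-SVP in the gas phase for the methyl member, -30.2 kcal/mol, and that for the trifluoromethyl member, -29.4 kcal/mol, are about the same.

One last comparison of the two members remains. The barrier in electronic energy above the separated molecules at B3LYP-D3(BJ)/def2-SVP in the gas phase for the methyl member, 12.1 kcal/mol, is higher than that for the trifluoromethyl member, 10.1 kcal/mol.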